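Start with what sits on the reacting atoms, as drawn in `C[c:6]1[cH:1][cH:8]c(=O)o[cH:5]1.COB(OC)[C:7]#[CH:9]>>COB(OC)[C:7]1=[CH:9][C@H:5]2OC(=O)[C@@H:8]1[CH:1]=[C:6]2C`. C6 carries the methyl group, the one substituent on the ring of the pyrone. C5 carries a hydrogen and is bonded to the ring oxygen. C8 carries a hydrogen and is bonded to the carbonyl carbon of the lactone. C1, between C6 and C8, carries a hydrogen too. On the alkyne, C7 carries the boron atom with its two methoxy groups, and C9 is the terminal carbon with its hydrogen. As drawn, from left to right, this step is a Diels-Alder reaction of a 2-pyrone with an alkyne.

Now the atoms in order. The pyrone ring runs C5, C6, C1, C8, then the carbonyl carbon, then the ring oxygen and back to C5, six atoms in all. The four carbons C5, C6, C1 and C8 form the stretch that takes up the alkyne, and C5 and C8 are its two ends. By the labels, C8 meets the boron-bearing C7 and C5 meets C9. Two bonds form: C8-C7 and C5-C9. Nothing breaks in this step as drawn. The remaining changes are changes of order. C1-C6 rises to a double bond. C8-C1 drops to a single bond, and C6-C5 drops to a single bond. C7-C9 is a triple bond in the alkyne and a double bond in the product. The ring oxygen and the carbonyl group stay in place between C5 and C8.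

In the product, C5 and C8 are the two bridgeheads, each with its hydrogen. Three bridges link them: the ring oxygen with the carbonyl carbon, C9 with C7, and C6 with C1. Each pair of bridges closes a six-membered ring, so the product holds three such rings. The methyl group stays on C6, a carbon of the new double bond, and C6 is bonded to bridgehead C5. The boron atom and its two methoxy groups stay on C7, which is bonded to bridgehead C8.

At B3LYP-D3(BJ)/def2-SVP in the gas phase: electronic energies, counted from the complex of the two partners; a bond's progress is the share made of its change in Wiberg bond order between the path's two ends. 23.4 kcal/mol up to the saddle point, -24.7 kcal/mol from end to end of the path. The saddle point in numbers: C8-C7 2.55 Å (bond order 0.22) and C5-C9 1.98 Å (bond order 0.46). On the mean the two forming bonds have come 35% of their way at the saddle point; the 157 steps of its class computed alike show a median of 33%, eight of ten between 31% and 35%: this step lies at the upper edge of that span, within a point of its end. Halved at the median of their reaction energies, -31.9 kcal/mol, these steps show a median of 32% at the saddle points of the more downhill half and of 34% in the other half: in this class the bonds have come less far at the saddle points of the more downhill steps; this step is of the less downhill half. Three classes, computed alike and ordered by their median reaction energies, each with that median and, behind it, the median of how far the bonds have come at its saddle points: an uncatalysed four-centre hydrosilylation of a carbonyl group, 44 steps: -36.5 kcal/mol, 42%; this step's class, 157 steps: -31.9 kcal/mol, 33%; a [2+2] cycloreversion of a beta-lactone to a ketene and a carbonyl compound, 167 steps: +25.3 kcal/mol, 62%. Within 2 points of the median of this step's class: there lie eight of ten or more of its steps, and so much a next step of the class has to allow for; less far the more downhill that next step is.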